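`C[NH:9][CH:1](C)[N:5]=[C:3](N)N`

A: C1 carries a methyl group, a hydrogen, N5 and N9, and N9 carries a methyl group of its own. N5 is double-bonded to C3, which holds two amino groups.

B: Show me the step as drawn.

A: `C[NH:9][CH:1](C)[N:5]=[C:3](N)N>>C[NH:9][C:3](N)(N)/[N:5]=[CH:1]\C`

B: Which bonds change?

A: N9-C3 forms and C1-N9 breaks. C3-N5 drops to a single bond, and C1-N5 rises to a double bond. At the transition state the reacting atoms form a ring of four atoms.

B: What would one expect from the structures alone?

A: The forecaster reasoned that C3 would be a poor acceptor for the lone pair on N9. It expected the four-centre geometry to be awkward, and it expected the nitrogen lone pairs to soften the barrier a little.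

B: And the position of the saddle point?

A: The forecaster argued that giving up the shared double bond around C3 for a tetrahedral carbon should cost energy. It reasoned that such an uphill step would have a late transition state.

B: And the sequence?

A: The forecaster pictured N9 bonding to C3 first, with electron density pushed onto N5. C1-N9 would let go only then, and the lone pair on N5 would collapse into the new double bond to C1. The forecaster concluded that the path should run in two stages, an addition and then a cleavage.

B: Now the calculation. What does it rest on?

A: Unless something else is named, an energy here is an electronic energy at B3LYP-D3(BJ)/def2-SVP in the gas phase, and a barrier is counted from the minimum at the reactant end of the path. Bond orders are Wiberg bond orders in the IAO basis and charges are IAO charges.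

B: Take N9-C3 and C1-N9 on the climb. Where do they stand?

A: 1% into the stretch of the path in which the bonds change, the electronic energy at B3LYP-D3(BJ)/def2-SVP in the gas phase stands at 45.3 kcal/mol above the minimum at the reactant end of the path; N9-C3 is 2.17 Å long (bond order 0.09), C1-N9 is 1.50 Å long (0.95).

B: Where does the transition state lie?

A: The transition state lies at 60% of the stretch of the path in which the bonds change. The blind forecast that the transition state would be late holds: judged by how far the bond changes have come, the transition state is late.

B: How high is the saddle point itself?

A: The calculation gives a barrier of 70.0 kcal/mol in electronic energy above the minimum at the reactant end of the path at B3LYP-D3(BJ)/def2-SVP in the gas phase. Beside it stands a barrier of 68.0 kcal/mol in electronic energy above the minimum at the reactant end of the path at ωB97M-V/def2-TZVP//B3LYP-D3(BJ)/def2-SVP in the gas phase. On the height, the blind forecast of 40.0 kcal/mol for the barrier in electronic energy above the minimum at the reactant end of the path at B3LYP-D3(BJ)/def2-SVP in the gas phase was 30.0 kcal/mol too low.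

B: Do the two bonds change together or one after the other?

A: The blind forecast that N9-C3 would change before C1-N9 along the path holds: along the path C1-N9 lags behind N9-C3. N9-C3 is half changed at 30% of the stretch of the path in which the bonds change, and C1-N9 is half changed at 62% of that stretch. As for the shape of the path, the blind forecast that the path would run in two stages does not hold: the path runs in one stage.

B: Once more N9-C3 and C1-N9, past the saddle point?

A: 97% into the stretch of the path in which the bonds change, the electronic energy at B3LYP-D3(BJ)/def2-SVP in the gas phase stands at 48.0 kcal/mol above the minimum at the reactant end of the path; N9-C3 is 1.53 Å long (bond order 0.91), C1-N9 is 2.31 Å long (0.06). At 97% of that stretch the path is not yet at its end: the energy there lies 24.6 kcal/mol above the minimum at the product end of the path. The step has a reaction energy of 23.4 kcal/mol in electronic energy between the minima at the two ends of the path at B3LYP-D3(BJ)/def2-SVP in the gas phase.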